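Start with the groups: in the cation `C[C:6](C(=[OH+])/[CH:2]=[CH:5]/F)=[CH2:3]` a fluorine and a hydrogen sit on C5, a methyl group sits on C6, C3 is a methylene end with two hydrogens, and C2 carries one hydrogen; the product as drawn is `C[C+:6]1C(O)=[CH:2][C@H:5](F)[CH2:3]1`. As drawn, from left to right, this step is a Nazarov cyclisation.

What do you have on the left? An open chain with one positive charge, and the drawing puts that charge on oxygen. In the middle of the chain stands a carbon double-bonded to this oxygen, and the oxygen holds one hydrogen. That middle carbon has two arms. One arm runs to C2, which is double-bonded to C5, and the fluorine stands at the tip of that arm. The other arm runs to C6, which is double-bonded to C3, and the methylene stands at the tip of this one, with the methyl group on the atom next to it.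

Which atoms meet? The two tips, C3 and C5, with three carbons between them: C6, the middle carbon and C2. And which bonds change? C3-C5 forms. In the same step C3-C6 drops to a single bond, and C2-C5 drops to a single bond.

What is new in the product? A ring of five carbons. The oxygen is now a hydroxyl group on a ring carbon, and that carbon has a double bond to C2. C5 bears the fluorine and is drawn as a stereocentre, C3 is a ring methylene, and the positive charge is drawn on C6, beside its methyl group.

Counted from the reactant at its lowest located minimum: electronic energies, gas phase, geometries from B3LYP-D3(BJ)/def2-SVP throughout. At B3LYP/def2-SVP this step's barrier is 18.6 kcal/mol, at B3LYP-D3(BJ)/def2-SVP 17.7 kcal/mol: a move by -0.9 kcal/mol. Eight of ten of the 130 steps of its class computed alike show a move between -2.3 kcal/mol and -0.6 kcal/mol, with a median of -1.5 kcal/mol: this step lies inside that span. A next step of this class computed alike: its barrier at B3LYP/def2-SVP plus the class's median, give or take 0.9 kcal/mol, is what to expect at B3LYP-D3(BJ)/def2-SVP: it held in eight of ten or more of these steps. On this step itself 18.6 kcal/mol with the median added gives 17.1 kcal/mol, 0.6 kcal/mol from the 17.7 kcal/mol at B3LYP-D3(BJ)/def2-SVP: within that allowance; with nothing added the two barriers lie 0.9 kcal/mol apart; this step is one of the 130 steps counted.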